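In `c1ccc([CH:7]=[N+:9]=[N-:4])cc1.C[C:5](C)=[S:1]>>C[C:5]1(C)[N:4]=[N:9][C@H:7](c2ccccc2)[S:1]1`, C7, the carbon end of the diazo group, carries a phenyl ring and one hydrogen, while C5, the carbon of the thiocarbonyl group, carries two methyl groups. As drawn, from left to right, this step is a 1,3-dipolar cycloaddition of a diazo compound to a thiocarbonyl group. The left-hand side holds two neutral molecules, phenyldiazomethane and dimethyl thioketone. In phenyldiazomethane, C7, N9 and N4 make an unbranched chain of three atoms, drawn with a double bond from C7 to N9 and a double bond from N9 to N4. N9 bears a formal positive charge, and the terminal atom N4 bears a formal negative charge. In the thioketone, the terminal atom S1 is joined by a double bond to C5, whose other two neighbours are the methyl carbons. Two bonds form in this step. C7-S1 joins the carbon end of the diazo group to the sulfur atom, and N4-C5 joins the terminal nitrogen to the thiocarbonyl carbon. C7-N9 drops to a single bond, and S1-C5 drops to a single bond. The phenyl ring and the methyl groups take no part in these changes as drawn. N4 and N9 are drawn with a double bond on both sides of the arrow. The product is a five-membered ring of S1, C5, N4, N9 and C7 that carries no formal charges. In it, C5 bears two methyl groups between S1 and N4, and C7 bears the phenyl ring and hydrogen between S1 and N9, as a stereocentre drawn in one configuration.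
Gas phase, electronic energies, barriers from the separated molecules; the geometries come from B3LYP-D3(BJ)/def2-SVP. -8.3 kcal/mol: by so much this step's barrier moves from B3LYP/def2-SVP, 10.9 kcal/mol, to B3LYP-D3(BJ)/def2-SVP, 2.6 kcal/mol. Over 34 steps of the class, computed alike, that change has a median of -8.3 kcal/mol; its middle eight tenths run from -9.2 kcal/mol to -6.5 kcal/mol: this step lies inside that span. What to allow for on a next step of this class computed alike: 1.8 kcal/mol around the barrier at B3LYP/def2-SVP with the class's median added, as in eight of ten or more of these steps. For this step the sum is 2.6 kcal/mol and the barrier at B3LYP-D3(BJ)/def2-SVP 2.6 kcal/mol: 0.0 kcal/mol apart, within the allowance; without the median added the miss is 8.3 kcal/mol; this step is one of the 34 steps counted.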